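`[CH:9]#[N+:4][S-:8].C[C:6](c1ncco1)=[O:1]>>C[C@:6]1(c2ncco2)[S:8][N:4]=[CH:9][O:1]1`

`FC(F)(F)[C:9]#[N+:4][S-:8].C[C:6](c1ncco1)=[O:1]>>C[C@:6]1(c2ncco2)[S:8][N:4]=[C:9](C(F)(F)F)[O:1]1`

The two reactions shown share their class: either one, taken from left to right as drawn, is a 1,3-dipolar cycloaddition of a nitrile sulfide to a carbonyl group.

Same in the hydrogen member and the trifluoromethyl member: the ketone on the left-hand side, with C6 double-bonded to O1. C6 also carries a methyl group and a ring substituent. That substituent is a five-membered ring holding one nitrogen and one oxygen.

The other molecule on the left-hand side is the nitrile sulfide, a chain of C9, N4 and S8, with a formal positive charge on N4 and a formal negative charge on S8.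

The right-hand side of each reaction is one molecule with a new five-membered ring. Its atoms run C6, S8, N4, C9, O1 and back to C6. The right-hand side has two bonds that the left-hand side lacks: C9-O1 forms and S8-C6 forms. No bond is gone outright. O1-C6 drops to a single bond. C9-N4 is a triple bond on the left-hand side and a double bond on the right-hand side. The formal charges on N4 and S8 are gone. C6 ends up with four different neighbours: O1, S8, the methyl group and the ring substituent.

The one group that is changed sits on C9: a hydrogen in the hydrogen member, a trifluoromethyl group in the trifluoromethyl member. On both sides it stands directly on an atom whose bonds change. Its neighbour C9 is bonded to N4 on the left-hand side, and to N4 and O1 on the right-hand side.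

Neither the kind of energy nor the level changes: each number is an electronic reaction energy at B3LYP-D3(BJ)/def2-SVP; both reaction energies are defined alike: the difference between the separate, relaxed molecules of the two sides, with the left-hand side subtracted; lower means further towards the negative; at 1.0 kcal/mol or less apart, two reaction energies are too close to call; the same structures, those optimised in the gas phase, are used in both media.

The hydrogen member has a reaction energy of -31.6 kcal/mol in the gas phase, the trifluoromethyl member one of -35.0 kcal/mol, so that the trifluoromethyl member lies 3.4 kcal/mol lower.

In a conductor-like polarizable continuum model of acetonitrile, -26.7 kcal/mol is computed as the reaction energy of the hydrogen member, -32.5 kcal/mol as that of the trifluoromethyl member: the trifluoromethyl member is lower in reaction energy by 5.8 kcal/mol.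

The difference, the trifluoromethyl member's reaction energy less the hydrogen member's, is what a formal exchange would cost or give: the trifluoromethyl member's reaction forwards together with the hydrogen member's backwards.

The shifts from the gas phase to the conductor-like model of acetonitrile are +4.9 kcal/mol (the hydrogen member) and +2.5 kcal/mol (the trifluoromethyl member); with its sign, the difference is -3.4 kcal/mol before and -5.8 kcal/mol after the change, 2.4 kcal/mol apart.

For this class the count runs over 38 pairs, which draw on 36 reactions: a pair's difference changes by a median of 1.6 kcal/mol, against 4.8 kcal/mol for a reaction energy alone, both as sizes; in eight pairs out of ten the change is 2.8 kcal/mol or less; for the 31 pairs that can be ranked in the gas phase, the ranking in the conductor-like model of acetonitrile is the same in 29, reversed in 1 and too close to call in 1; the pairs counted for the class include this pair.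

On a further pair from this class, carry the difference in the gas phase over unchanged; eight times out of ten the difference in the conductor-like model of acetonitrile lies within 2.8 kcal/mol of that; of the 31 ranked pairs the ranking survives in 29; one reaction energy alone shifts by 4.8 kcal/mol in the median, at least double the 1.6 kcal/mol of a difference; the accuracy of the continuum model is not what these counts test.

This pair: a change of 2.4 kcal/mol in the difference, within the 2.8 kcal/mol that covers eight pairs in ten; the ranking is the same both times: the trifluoromethyl member lies lower in the gas phase and in the conductor-like model of acetonitrile.

How often such an estimate holds was counted on some computed cases of the class; for further cases it may hold less often.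

With the geometries unchanged, a better level, ωB97M-V/def2-TZVP, gives gas-phase reaction energies of -38.7 kcal/mol for the hydrogen member and -44.4 kcal/mol for the trifluoromethyl member.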